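Put yourself where the forecaster stood. You get the structures, the bonds that change, the level and the medium; you get no number of the calculation. Here is the step: `O=[c:4]1[o:2][n:7][c:5](-[c:3]2ccncc2)[o:6]1>>O=[C:4]=[O:2].c1c[c:3]([N:7]=[C:5]=[O:6])ccn1`. The step drawn here, read from left to right, is a loss of carbon dioxide from a dioxazolone to an isocyanate (the Lossen type).

What can you read off the drawing? The reactant holds a five-membered ring of C4, O2, N7, C5 and O6. C4 also carries a doubly bonded oxygen outside the ring, and C5 carries C3 of a pyridine ring. On the right stand carbon dioxide, built from C4, O2 and that outer oxygen, and an isocyanate in which C3 sits on N7, N7 sits on C5, and C5 is joined to O6. The drawing has C3-N7 forming while C3-C5, N7-O2 and C4-O6 break.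

How would that go, seen from the structures alone? The forecaster reasoned that N7-O2 would be the weak link and the natural trigger of the whole motion. It expected that bond to be well broken at the saddle point. The forecaster thought the pyridyl carbon would be a somewhat reluctant migrating group. C3-C5 should be stretched only modestly from a normal aryl-carbon single bond, since the migration would mostly come after the saddle point. And the barrier? The forecaster argued that the large driving force from forming carbon dioxide would lower what the system had to climb. The forecaster judged the transition state central on balance, with one bond far along and the others barely started.

Now to the calculation, and to the climb. Unless something else is named, an energy here is an electronic energy at B3LYP-D3(BJ)/def2-SVP in the gas phase, and a barrier is counted from the minimum at the reactant end of the path. The calculation gives a barrier of 42.7 kcal/mol in electronic energy above the minimum at the reactant end of the path at B3LYP-D3(BJ)/def2-SVP in the gas phase. The blind forecast of 33.0 kcal/mol for the barrier in electronic energy above the minimum at the reactant end of the path at B3LYP-D3(BJ)/def2-SVP in the gas phase came out 9.7 kcal/mol too low. The step as a whole comes with a reaction energy of -48.0 kcal/mol in electronic energy between the minima at the two ends of the path at B3LYP-D3(BJ)/def2-SVP in the gas phase.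

What does the saddle point look like? The optimised structure has a single imaginary frequency of 378i cm-1. What moves in that mode? N7-O2 makes up 45% of the stretching of the four forming and breaking bonds in the imaginary mode, and C4-O6 makes up 35% of the stretching of the four forming and breaking bonds in the imaginary mode. The other two bonds complete the picture: C3-N7 makes up 19% of the stretching of the four forming and breaking bonds in the imaginary mode, and C3-C5 makes up 1% of the stretching of the four forming and breaking bonds in the imaginary mode.

Take the bond to the pyridine ring: you see C3-C5 measuring 1.46 Å at the reactant end of the path and C3-C5 measuring 1.54 Å at the transition state. The forecast of 1.62 Å for C3-C5 came out 0.08 Å too long, which counts as a hit. Now the nitrogen-oxygen bond, with N7-O2 measuring 1.40 Å at the reactant end of the path and N7-O2 measuring 1.92 Å at the transition state. The forecast of 1.98 Å for N7-O2 came out 0.06 Å too long, which counts as a hit. The ring bond to the carbon of the departing carbon dioxide shows C4-O6 measuring 1.38 Å at the reactant end of the path and C4-O6 measuring 2.22 Å at the transition state. The new bond stands at C3-N7 measuring 2.17 Å, with C3-N7 measuring 1.39 Å at the product end of the path.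

Now the electrons. Charges are IAO charges and bond orders are Wiberg bond orders in the IAO basis. The bond order of C3-C5 at the transition state, 0.84, is larger than that of N7-O2, 0.36, and the bond order of N7-O2 at the transition state, 0.36, is larger than that of C4-O6, 0.15. In the two fragments you find a C5-O6 bond order of 1.53 at the transition state and an O2-C4 bond order of 1.69. The ring oxygen shows -0.30 e on O6 at the reactant end of the path and -0.47 e on O6 at the transition state.

How far along is each bond? N7-O2 has covered 65% of the way to its product bond order, and C4-O6 has covered 84% of the way to its product bond order. On the other side of the ledger, C3-N7 has covered 13% of the way to its product bond order, and C3-C5 has covered 21% of the way to its product bond order. The guess of one bond far along and the others barely started does not hold: C4-O6 has gone even further than N7-O2. On average the four forming and breaking bonds stand at 46% of their change in bond order. And the look of the transition state as a whole? The blind forecast that the transition state would be central holds: the saddle point is central.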